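`c1(c2c(ccc1)cccc2)-c1n[n:6]([CH2:4]C)[c:7](-[c:3]2[n:2](C)cn[cH:8]2)[cH:5]1`
`CN(C)c1c[c:13](C)[c:12]([cH:14]c1)-[c:11]1[nH:15]c(=O)c(C(O)=O)c(O)[c:10]1[CH2:16]C`
`c1(C(NC)=O)[cH:19][c:21]([c:24](C)n(c1=O)-c1cc(ccc1)C(F)(F)F)-[c:17]1[cH:18]cn[n:22]1-[c:23]1ccc(C#N)cc1`

A: The moving part is C7-C3 of `c1(c2c(ccc1)cccc2)-c1n[n:6]([CH2:4]C)[c:7](-[c:3]2[n:2](C)cn[cH:8]2)[cH:5]1`, case A, the single bond between two five-membered rings. C7 belongs to a ring with two adjacent nitrogens, and a naphthyl group sits on the carbon next to C5; C3 belongs to a ring whose two nitrogens stand one carbon apart.

B: Around C7-C3 of case A, N6 bears a methylene carbon, C5 bears a hydrogen, N2 bears a methyl group and C8 bears a hydrogen.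

A: The source of both energies and geometries is OrbMol v2, a neural network potential.

B: Next is C11-C12 of `CN(C)c1c[c:13](C)[c:12]([cH:14]c1)-[c:11]1[nH:15]c(=O)c(C(O)=O)c(O)[c:10]1[CH2:16]C`, case B. C11 lies in a six-membered ring with one nitrogen, carrying a hydroxyl group, a carboxylic acid and a ring carbonyl; C12 lies in a benzene ring with a dimethylamino group opposite it.

A: Next to the axis of case B, C10 bears a methylene carbon, N15 bears a hydrogen, C13 bears a methyl group and C14 bears a hydrogen.

B: Last comes C17-C21 of `c1(C(NC)=O)[cH:19][c:21]([c:24](C)n(c1=O)-c1cc(ccc1)C(F)(F)F)-[c:17]1[cH:18]cn[n:22]1-[c:23]1ccc(C#N)cc1`, case C. C17 lies in a five-membered ring with two adjacent nitrogens, and C21 lies in a six-membered ring with one nitrogen, a ring carbonyl and a methyl amide; that ring nitrogen holds a phenyl ring with a trifluoromethyl group.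

A: Of the four atoms beside the axis of case C, N22 bears an aryl ring, C18 bears a hydrogen, C24 bears a methyl group and C19 bears a hydrogen. That aryl ring holds a cyano group opposite C23.

B: Every bond stays in place, and start and end share one drawing. Each shows a rotation around the bond that joins two aromatic rings, by way of the flat form. How do the three barriers rank?

A: Let us walk through the passages first. Which atoms meet in case A?

B: At the top N6 of case A faces C8 and C5 faces N2. The twist of one ring against the other of case A moves from about 50° through 3° at the top to about 65°. On the edge where N6 of case A faces C8, the closest contact at the top is H4···H8 at 2.00 Å.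

A: And which atoms meet in case B?

B: At the top C10 of case B faces C14 and N15 faces C13. The twist of one ring against the other of case B goes from about 75° at the outset to 3° at the top and to about 75° at the finish. Where C10 of case B passes C14, H16···H14 closes to 1.74 Å at the top.

A: The potential approximates ωB97M-V with def2-TZVPD. Which atoms meet in case C, with its aryl ring on the nitrogen?

B: At the top N22 of case C faces C19 and C18 faces C24. At the top the angle between the two ring planes of case C comes to 0°; it is about 60° at the outset and about 60° at the finish. Where N22 of case C passes C19, C23···H19 closes to 2.18 Å at the top. A turn about N22-C23 of case C comes with the motion.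

A: Now the energies, then.

B: Barriers start from the starting minimum, in gas-phase electronic energy.

A: The search located a saddle point 2.7 kcal/mol above the start for case A. A single starting conformer stands behind each barrier.

B: The other two paths give a barrier of 9.6 kcal/mol for case C and a 15.0 kcal/mol barrier for case B.

A: Ranked by rising barrier: case A, case C, case B.

B: How do the two ends of each path compare? End minus start of case A comes to 0.2 kcal/mol, and the two count as level. The end minus the start of case B comes to 0.0 kcal/mol, and the two count as level.

A: These molecules differ in more than the groups beside the axis.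

B: The end minus the start of case C comes to 0.1 kcal/mol, and the two count as level.

A: Each molecule has one computed saddle point here, and more may exist.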